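`CC(=O)c1ccc([C@@H:6]2[CH2:3][C:9](C(F)(F)F)=[N:8]2)cc1`

Let us start with the four-membered ring on the left of the board. C6 carries one hydrogen and a benzene ring with an acetyl group para to the point of attachment. C9 carries the trifluoromethyl group and is double-bonded to N8. C3 is a methylene, joined to both C6 and C9, and N8 closes the ring back to C6.

Here is the step as drawn: `CC(=O)c1ccc([C@@H:6]2[CH2:3][C:9](C(F)(F)F)=[N:8]2)cc1>>CC(=O)c1ccc(/[CH:6]=[N:8]/[C:9](C(F)(F)F)=[CH2:3])cc1`

The step drawn here, read from left to right, is a four-electron ring opening of a 1-azetine.

Reading the two sides, we see that C3-C6 breaks. C3-C9 rises to a double bond, N8-C6 rises to a double bond, and C9-N8 drops to a single bond. On the right we have an open chain, with the trifluoromethyl group still on C9 and the acetyl-bearing ring still on C6.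

How high is the saddle point between these two structures? What do we mean when we say "the barrier"? How does the number respond when we change the kind of energy, and where does the count begin?

We need a convention for the board: Energies are given in electronic energy at ωB97M-V/def2-TZVP//B3LYP-D3(BJ)/def2-SVP in the gas phase, unless something else is named, and a barrier is counted from the reactant at its lowest located minimum. For the bare electronic energy, the calculation places a barrier in electronic energy above the reactant at its lowest located minimum at ωB97M-V/def2-TZVP//B3LYP-D3(BJ)/def2-SVP in the gas phase that comes to 30.6 kcal/mol.

Now we walk through the kinds of energy. Zero-point energy is the vibrational energy that a molecule keeps even at absolute zero. With that term, we write down a barrier in electronic energy with zero-point energy above the reactant at its lowest located minimum at ωB97M-V/def2-TZVP//B3LYP-D3(BJ)/def2-SVP in the gas phase that comes to 28.9 kcal/mol. Enthalpy is next, and for it we have a barrier in enthalpy above the reactant at its lowest located minimum at ωB97M-V/def2-TZVP//B3LYP-D3(BJ)/def2-SVP in the gas phase that comes to 28.9 kcal/mol.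

Free energy comes after that, and the harmonic treatment gives a barrier in free energy (harmonic, 1 atm) above the reactant at its lowest located minimum at ωB97M-V/def2-TZVP//B3LYP-D3(BJ)/def2-SVP in the gas phase that comes to 28.8 kcal/mol. Turning to the low modes, we note a barrier in free energy (low modes after Grimme, 1 atm) above the reactant at its lowest located minimum at ωB97M-V/def2-TZVP//B3LYP-D3(BJ)/def2-SVP in the gas phase that comes to 28.8 kcal/mol. Then we change the standard state, and the harmonic treatment brings us to a barrier in free energy (harmonic, 1 M) above the reactant at its lowest located minimum at ωB97M-V/def2-TZVP//B3LYP-D3(BJ)/def2-SVP in the gas phase that comes to 28.8 kcal/mol. The low-mode treatment at that same standard state leaves us with a barrier in free energy (low modes after Grimme, 1 M) above the reactant at its lowest located minimum at ωB97M-V/def2-TZVP//B3LYP-D3(BJ)/def2-SVP in the gas phase that comes to 28.8 kcal/mol.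

From where do we count? So far our zero has been the reactant at its lowest located minimum. The minimum at the reactant end of the path is a starting point of its own. Counting from there, we write a barrier in electronic energy above the minimum at the reactant end of the path at ωB97M-V/def2-TZVP//B3LYP-D3(BJ)/def2-SVP in the gas phase that comes to 30.6 kcal/mol.

Where does the step lead?

The step has a reaction energy in electronic energy between the minima at the two ends of the path at ωB97M-V/def2-TZVP//B3LYP-D3(BJ)/def2-SVP in the gas phase that comes to -8.2 kcal/mol.

It also has a reaction energy in electronic energy between the minima at the two ends of the path at B3LYP-D3(BJ)/def2-SVP in the gas phase that comes to -13.9 kcal/mol.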